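As drawn, the diene `[CH2:5]=[CH:4][C:2](=[CH2:8])OC(C)=O` carries an acetoxy group on C2, next to the methylene end C8, while its other end C5 is an unsubstituted methylene attached to C4. The dienophile `[CH2:7]=[CH:3][N+](=O)[O-]` bears the nitro group on C3, and C7 is a plain methylene. Two bonds form, C5-C3 and C8-C7, and the product `CC(=O)O[C:2]1=[CH:4][CH2:5][C@@H:3]([N+](=O)[O-])[CH2:7][CH2:8]1` is a six-membered ring with the nitro group on C3 and the acetoxy group on C2. In the exo transition state the reacting atoms form a ring of six atoms.

The forecaster reasoned that the acetoxy oxygen feeds electron density into the diene and that the nitro group draws density out of the dienophile. It reasoned that such a pairing should bring the barrier below that of the parent cycloaddition. For the reaction energy, the forecaster argued that the trade of two pi bonds for two sigma bonds should release much energy, and it thought that the loss of conjugation on both partners would take a small part of this back.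

A convention comes before the energies: unless something else is named, an energy here is an electronic energy at ωB97M-V/def2-TZVP on geometries from B3LYP-D3(BJ)/def2-SVP in the gas phase, and a barrier is counted from the separated molecules. For the exo saddle point the calculation finds a 12.7 kcal/mol barrier in electronic energy above the separated molecules at ωB97M-V/def2-TZVP//B3LYP-D3(BJ)/def2-SVP in the gas phase. On the height of this climb, the blind forecast of 18.0 kcal/mol for the barrier in electronic energy above the separated molecules at ωB97M-V/def2-TZVP//B3LYP-D3(BJ)/def2-SVP in the gas phase came out 5.3 kcal/mol too high. The product side gives a reaction energy of -53.3 kcal/mol in electronic energy between the separate, relaxed molecules of the two sides at ωB97M-V/def2-TZVP//B3LYP-D3(BJ)/def2-SVP in the gas phase. The blind forecast of -37.0 kcal/mol for the reaction energy in electronic energy between the separate, relaxed molecules of the two sides at ωB97M-V/def2-TZVP//B3LYP-D3(BJ)/def2-SVP in the gas phase came out 16.3 kcal/mol too high.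

The kind of energy is varied next. With vibrations included, going from electronic energy to electronic energy with zero-point energy at B3LYP-D3(BJ)/def2-SVP in the gas phase raises the barrier, counted from the separated molecules, by 1.8 kcal/mol. One step on, going from electronic energy to enthalpy at B3LYP-D3(BJ)/def2-SVP in the gas phase moves the barrier, counted from the separated molecules, by 0.9 kcal/mol, which counts as about the same. The free energy is another matter: going from electronic energy to free energy (harmonic, 1 atm) at B3LYP-D3(BJ)/def2-SVP in the gas phase raises the barrier, counted from the separated molecules, by 15.4 kcal/mol. In the treatment of low modes after Grimme, the entropy of each vibration lies between that of a harmonic oscillator and that of a free rotor, closer to the rotor the softer the vibration, while zero-point energy and enthalpy stay harmonic. With this treatment and the other standard state, the same saddle point shows a 26.7 kcal/mol barrier in free energy (low modes after Grimme, 1 M) above the separated molecules at ωB97M-V/def2-TZVP//B3LYP-D3(BJ)/def2-SVP in the gas phase.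

There remains the starting point of the count. Taken from the complex that diene and dienophile form, the computed value is a 17.9 kcal/mol barrier in electronic energy above the complex of the two partners at ωB97M-V/def2-TZVP//B3LYP-D3(BJ)/def2-SVP in the gas phase.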